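Notes to self on the fragmentation of `C/[C:8]([CH:9]=[O:7])=[C:4](\N)[OH:5]` into `CC#CN` and `O=CO`.

On seeing the structures, the forecaster thought of a four-centre fragmentation through a small ring. It reasoned that such a ring gives no easy route for a migrating oxygen, and that the step should therefore be costly. The forecaster held that the amino group on C4 could support positive character there as O5 leaves. It thought that the formyl carbon C9 would take up O5, with O7 expected to spread some negative charge. The forecaster judged that this push and pull would only soften the cost. That was the reasoning that led it to its guess for the barrier.

For the geometry, the forecaster pictured a migration in which O5 would be held by both carbons alike. It expected the two partial bonds to O5 to be stretched and equal in length. With making and breaking thought to be in balance, the forecaster concluded that the transition state should be central.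

Now what the drawing itself says, so I can follow the labels later. The labelled reaction is `C/[C:8]([CH:9]=[O:7])=[C:4](\N)[OH:5]>>C[C:8]#[C:4]N.[O:7]=[CH:9][OH:5]`. O5 is the hydroxyl oxygen on C4, and C4 also bears the amino group. C8 bears the methyl group and the formyl carbon C9, which carries O7. C9-O5 forms. C8-C9 breaks. C4-O5 breaks. The atoms C4, C8, C9 and O5 make up the ring of four atoms at the transition state. What stays of the carbon chain is the alkyne with the amino group, and C9 goes off with both oxygens as the acid.

Geometry of the saddle point comes next. The calculation gives lengths of 1.58 Å for C9-O5 and 1.60 Å for C8-C9 and 2.10 Å for C4-O5 at the transition state. For reference, the calculation has C4-O5 at 1.30 Å at the reactant end of the path and C8-C9 at 1.41 Å. The new bond ends as C9-O5 at 1.35 Å at the product end of the path. The saddle point has a single imaginary frequency of 441i cm-1, and in that motion C4-O5 makes up 70% of the stretching of the three forming and breaking bonds in the imaginary mode. Beside it, C9-O5 makes up 23% of the stretching of the three forming and breaking bonds in the imaginary mode, and C8-C9 makes up 7% of the stretching of the three forming and breaking bonds in the imaginary mode.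

How far has each bond gone? A note on definitions: charges are IAO charges and bond orders are Wiberg bond orders in the IAO basis, at B3LYP-D3(BJ)/def2-SVP. By the calculation, C4-O5 stands at 81% of its change in bond order at the transition state, and C9-O5 stands at 61% of its change in bond order. For the carbon-carbon bond, C8-C9 stands at 42% of its change in bond order. On the sequence, at the transition state, C4-O5 is further along than C9-O5, and at the transition state, C8-C9 is less advanced than C9-O5. Over the set, the three forming and breaking bonds have made 61% of their change in bond order on average at the transition state, and the calculation gives a synchronicity of 0.84 at the transition state. The bond that becomes the triple bond appears as C4-C8 with a bond order of 1.93 at the transition state.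

Charges on the leaving oxygen and its carbon are worth keeping. The calculation gives O5 with a charge of -0.46 e at the reactant end of the path and C4 with a charge of 0.40 e. At the saddle point it gives O5 with a charge of -0.59 e at the transition state and C4 with a charge of 0.19 e.

Now the energies, with the convention noted once: the level is ωB97M-V/def2-TZVP//B3LYP-D3(BJ)/def2-SVP in the gas phase and the energies are given in electronic energy, unless something else is named; a barrier is counted from the minimum at the reactant end of the path. The calculation gives a barrier of 86.8 kcal/mol in electronic energy above the minimum at the reactant end of the path at ωB97M-V/def2-TZVP//B3LYP-D3(BJ)/def2-SVP in the gas phase. For the whole step it gives a reaction energy of 44.7 kcal/mol in electronic energy between the minima at the two ends of the path at ωB97M-V/def2-TZVP//B3LYP-D3(BJ)/def2-SVP in the gas phase.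

Verdicts, item by item. On the height of the climb: the blind forecast of 62.0 kcal/mol for the barrier in electronic energy above the minimum at the reactant end of the path at ωB97M-V/def2-TZVP//B3LYP-D3(BJ)/def2-SVP in the gas phase came out 24.8 kcal/mol too low. On the bond that forms: the blind forecast of 1.95 Å for C9-O5 at the transition state came out 0.37 Å too long. On the bond from which the oxygen departs: the forecast of 1.95 Å for C4-O5 came out 0.15 Å too short, which counts as a hit. On where the saddle point lies along the path: the blind forecast that the transition state would be central does not hold: this is a late transition state.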